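The question is how high the barrier of the step `C[C:1](=O)[N:8](C)[C:5](C)=[C:7](C)C>>C[C:1](=O)[C:7](C)(C)/[C:5](C)=[N:8]/C` lies, and what the changing bonds look like at the top of that barrier.

The forecaster thought of this step as an intramolecular acyl transfer, a shift of the acetyl group across the nitrogen-carbon-carbon unit. The drawing gives the atoms to follow. N8 carries the acetyl carbon C1, a methyl group and C5, while C5 carries a methyl group and is double-bonded to C7, which bears two methyl groups. C1-C7 forms and N8-C1 breaks, C5-C7 drops to a single bond and N8-C5 rises to a double bond. In the drawn end structure C7 bears two methyl groups, C1 and C5, and N8 keeps its methyl group. The reacting atoms C1, N8, C5 and C7 form a ring of four atoms.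

The forecaster reasoned that a plain shift of this kind would be strongly disfavoured. It reasoned that the carbonyl should accept electron density from C7 and that the nitrogen lone pair should be released in the same motion. The forecaster argued that the nitrogen should also make C7 a good attacker of C1. The step would still have to pay for stretching the amide bond N8-C1. A further cost was expected for building a quaternary carbon at C7, next to the acetyl group and the imine. The forecaster concluded that these costs should give the barrier its height. The forecaster expected N8-C1 to stretch considerably from its short resting value and expected C1-C7 to stay fairly long. The forecaster judged that both bonds should have covered comparable parts of their way and that the position should be central.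

Now the calculation. The path runs in one stage, and the motion across the top has a single imaginary frequency of 352i cm-1.

The bond that has to break comes first in this account. The optimised structures give N8-C1 at 1.38 Å at the reactant end of the path, and the path then reaches N8-C1 at 1.55 Å at the transition state. The forecast of 1.90 Å for N8-C1 is 0.35 Å longer than the calculated value.

The carbon-carbon bond is the next to ask about. Its length comes to C1-C7 at 1.55 Å at the product end of the path. The same bond also shows C1-C7 at 1.97 Å at the transition state, and the forecast of 2.10 Å for C1-C7 is 0.13 Å longer than the calculated value and counts as a hit.

Lengths give one measure, and electron counts give another. For these, the bond orders are of Wiberg's kind, in the IAO basis and the charges are IAO charges, at B3LYP-D3(BJ)/def2-SVP. The acetyl carbon carries a charge of 0.41 e on C1 at the reactant end of the path and then a charge of 0.37 e on C1 at the transition state. The nitrogen starts with a charge of -0.19 e on N8 at the reactant end of the path and then has a charge of -0.09 e on N8 at the transition state. The alkene carbon that receives the acetyl group goes from a charge of 0.02 e on C7 at the reactant end of the path to a charge of -0.10 e on C7 at the transition state.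

The bonds to the acetyl carbon carry a bond order of 0.49 for C1-C7 and a bond order of 0.77 for N8-C1. The bonds of the nitrogen-carbon-carbon unit carry a bond order of 1.55 for N8-C5 and a bond order of 1.16 for C5-C7.

How far have the bonds come? C1-C7 has covered 52% of the way to its product bond order, and N8-C1 has covered 35% of the way to its product bond order. The two forming and breaking bonds have made 44% of their change in bond order on average, and the step has a synchronicity of 0.81 at the transition state. At the transition state, N8-C1 is less advanced than C1-C7. In the motion across the top, C1-C7 makes up 89% of the stretching of the two forming and breaking bonds in the imaginary mode, and N8-C1 makes up 11% of the stretching of the two forming and breaking bonds in the imaginary mode. The blind forecast that the transition state would be central holds: the saddle point is central.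

What remains is the energy of the step. Barriers are counted from the minimum at the reactant end of the path; unless something else is named they are given in electronic energy, in the gas phase, at M06-2X/def2-TZVP//B3LYP-D3(BJ)/def2-SVP. Between its two ends the step has a reaction energy of 11.0 kcal/mol in electronic energy between the minima at the two ends of the path at M06-2X/def2-TZVP//B3LYP-D3(BJ)/def2-SVP in the gas phase. Keeping the structures of the saddle point and of the minima on both sides as B3LYP-D3(BJ)/def2-SVP gave them, the barrier in electronic energy above the minimum at the reactant end of the path in the gas phase is 48.2 kcal/mol at B3LYP-D3(BJ)/def2-SVP, 48.4 kcal/mol at ωB97M-V/def2-TZVP and 49.6 kcal/mol at M06-2X/def2-TZVP. The blind forecast of 38.0 kcal/mol for the barrier in electronic energy above the minimum at the reactant end of the path at M06-2X/def2-TZVP//B3LYP-D3(BJ)/def2-SVP in the gas phase lies 11.6 kcal/mol under the calculated value.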